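The bonds that have to be made and broken are read from the labelled reaction `CC(C)(C)[CH2:8][C:1](=O)[CH:4]=[N+:9]=[N-:3]>>CC(C)(C)[CH2:8][CH:4]=[C:1]=O.[N:9]#[N:3]`: C8-C4 forms, C8-C1 breaks and C4-N9 breaks. The reactant, `CC(C)(C)CC(=O)C=[N+]=[N-]`, is an open-chain diazo ketone, and the products are the ketene `CC(C)(C)CC=C=O` and dinitrogen, `N#N`. The step drawn here, read from left to right, is a Wolff rearrangement.

Three carbon atoms of the chain take part in the change. C1 is the carbonyl carbon of the reactant: it holds the oxygen by a double bond and is joined to C8 on one side and to C4 on the other. C4 is the diazo carbon: it bears one hydrogen and is joined to C1 and to N9. C8 is a methylene carbon: it bears two hydrogens and a tert-butyl group and is joined to C1. The tert-butyl group stands on C8, and its quaternary carbon is the neighbour of C8 in the chain. The diazo unit is drawn with a formal positive charge on N9 and a formal negative charge on N3, and the reactant as a whole is neutral.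

The account of the step runs over these atoms. C8 changes its partner: C8-C1 breaks, and C8-C4 is the new bond, which places the methylene carbon with its tert-butyl group on C4. The two nitrogen atoms leave as one molecule: C4-N9 breaks, and N9-N3 rises to a triple bond. C1-C4 rises to a double bond. In the ketene, C1 has two neighbours, C4 and the oxygen, with a double bond to each, and C4 bears its hydrogen and C8. The carbon-oxygen bond is drawn double on both sides of the reaction, and the hydrogens stay on the carbons that bear them in the reactant. Neither the reactant nor the ketene contains a ring, and neither product carries a formal charge.

How far a bond has come means the share that it has made of its change in Wiberg bond order between the path's two ends; energies are electronic, at B3LYP-D3(BJ)/def2-SVP, in the gas phase, counted from the minimum at the reactant end of the path. The barrier comes to 43.7 kcal/mol, the reaction energy to -23.8 kcal/mol. The saddle point in numbers: C8-C4 2.21 Å (bond order 0.18), C8-C1 1.58 Å (bond order 0.82) and C4-N9 2.22 Å (bond order 0.20). On the mean the three forming and breaking bonds have come 40% of their way at the saddle point; the 90 steps of its class computed alike show a median of 40%, eight of ten between 39% and 41%: this step lies at that median. Cut in two at their median reaction energy, -23.2 kcal/mol, these steps stand so: the more downhill half has its saddle points at a median of 40%, the other half at 40%: within a point of each other: in this class the two halves do not part; this step is of the more downhill half. Three classes, computed alike and ordered by their median reaction energies, each with that median and, behind it, the median of how far the bonds have come at its saddle points: 120 steps of the kind a 1,3-dipolar cycloaddition of an azomethine imine to an alkene: -37.5 kcal/mol, 31%; this step's own class, 90 steps: -23.2 kcal/mol, 40%; 409 steps of the kind a retro-hetero-Diels-Alder loss of carbon dioxide from a 3,6-dihydro-2-pyranone to a diene: -0.4 kcal/mol, 53%. In this step's class the bonds have come within one point of the class's median in eight of ten or more of the steps: so much to allow for on a next step of the class. With the geometries unchanged, a better level, ωB97M-V/def2-TZVP, gives this step a barrier of 33.4 kcal/mol. For steps of this kind ωB97M-V/def2-TZVP puts the reaction energy about 10 kcal/mol lower than B3LYP-D3(BJ)/def2-SVP does, which would make it about -34 kcal/mol for this step. At ωB97M-V/def2-TZVP the median reaction energy for this step's class would be about -33 kcal/mol in place of -23.2 kcal/mol.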